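A diazo group sits right beside a ketone carbonyl in the step `O=[C:8]([CH:9]=[N+:4]=[N-:6])[CH2:3]CC1CCC1>>[N:6]#[N:4].O=[C:8]=[CH:9][CH2:3]CC1CCC1`. The step drawn here, read from left to right, is a Wolff rearrangement. The starting material is `O=[C:8]([CH:9]=[N+:4]=[N-:6])[CH2:3]CC1CCC1`, an open chain with the diazo ketone at one end and a cyclobutane at the other. Take the reacting atoms in turn. C8 is the carbonyl carbon: it carries the oxygen and has two carbon neighbours, C9 and C3. C9 is the diazo carbon, with one hydrogen, and it is tied to N4. N4 carries the formal plus charge, and N6, the terminal nitrogen, carries the formal minus charge. C3 is a methylene carbon, bonded to C8 on one side and to a second methylene on the other. That second methylene carries the cyclobutane, a four-membered ring of saturated carbons, and no bond of that ring changes. The step has no partner: one molecule goes in and two come out, `[N:6]#[N:4]` and `O=[C:8]=[CH:9][CH2:3]CC1CCC1`. Two bonds break, C9-N4 and C3-C8, and one forms, C3-C9. N4-N6, drawn double in the diazo group, rises to a triple bond, and these two atoms leave as dinitrogen. C8-C9, drawn single, rises to a double bond. The organic product is a ketene: C8 now bears two double bonds, one to the oxygen and one to C9, and has no bond to C3. C9 now bears its hydrogen and C3, and the formal charges are gone.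

Gas phase, electronic energies, barriers from the reactant at its lowest located minimum; the geometries come from B3LYP-D3(BJ)/def2-SVP. The barrier of this step: 37.4 kcal/mol at M06-2X/def2-TZVP; 33.4 kcal/mol at ωB97M-V/def2-TZVP; the move, -4.0 kcal/mol. Of its class 97 steps are computed alike: for them that move has a median of -4.0 kcal/mol, and eight of ten lie between -4.3 kcal/mol and -3.7 kcal/mol: this step lies inside that span. A next step of this class computed alike: its barrier at M06-2X/def2-TZVP plus the class's median, give or take 0.3 kcal/mol, is what to expect at ωB97M-V/def2-TZVP: it held in eight of ten or more of these steps. On this step itself 37.4 kcal/mol with the median added gives 33.4 kcal/mol, 0.0 kcal/mol from the 33.4 kcal/mol at ωB97M-V/def2-TZVP: within that allowance.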